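A: Start with the drawing, `CC[c:1]1[cH:8][cH:2][c:12]([O:5][CH2:3][CH:4]=[CH2:11])[cH:10][cH:9]1`. A benzene ring carries an ether oxygen, O5, on C12. Opposite it, on C1, sits an ethyl group. O5 is bound to the methylene C3, C3 to C4, and C4 has a double bond to the terminal methylene C11.

B: And next to C12 in the ring?

A: C2 on one side and C10 on the other, each with one hydrogen. C2 is the ring atom that reacts.

B: Then give me the product.

A: `CC[C:1]1=[CH:8][C@H:2]([CH2:11][CH:4]=[CH2:3])[C:12](=[O:5])[CH:10]=[CH:9]1`. C2-C11 forms and O5-C3 breaks. C12-O5 rises to a double bond, and so does C3-C4. C4-C11 drops to a single bond. C2 ends with four single bonds and a hydrogen, and the ring is drawn as a dienone.

B: So the atoms O5, C12, C2, C11, C4 and C3 take part, and the ethyl group stands apart from them. What would somebody say who has only these drawings?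

A: The forecaster reasoned that both bond changes should happen in one passage over one saddle point, with no intermediate. It thought the carbon-oxygen bond would give way before the new carbon-carbon bond closes, since it pictured oxygen as a good leaving partner and the allyl fragment as stabilised.

B: And the position of the saddle point?

A: The forecaster argued that giving up the benzene ring should cost energy and push the saddle point toward the product side. Its guess for the position was central. The forecaster assumed that the same cost would raise the barrier above that of a plain allyl vinyl ether, and it expected the remote ethyl group to leave the nature of the step alone.

B: Now the calculation. Conventions, please.

A: The transition state has the chair shape. For the energies, what follows is electronic energy at B3LYP-D3(BJ)/def2-SVP in the gas phase wherever nothing else is named, with each barrier counted from the minimum at the reactant end of the path. For the bonds, charges are IAO charges and bond orders are Wiberg bond orders in the IAO basis.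

B: Take me to the middle of the path. How do the two bonds stand there?

A: 50% into the stretch of the path in which the bonds change, the electronic energy at B3LYP-D3(BJ)/def2-SVP in the gas phase stands at 33.6 kcal/mol above the minimum at the reactant end of the path; C2-C11 is 2.25 Å long (bond order 0.32), O5-C3 is 2.09 Å long (0.34).

B: Where is the top?

A: The transition state comes at 53% of the stretch of the path in which the bonds change. On its position: the blind forecast that the transition state would be central holds: judged by how far the bond changes have come, the transition state is central.

B: How high is it?

A: The path's top corresponds to a barrier in electronic energy above the minimum at the reactant end of the path at B3LYP-D3(BJ)/def2-SVP in the gas phase that comes to 33.7 kcal/mol. Single points on the same geometries give a barrier in electronic energy above the minimum at the reactant end of the path at ωB97M-V/def2-TZVP//B3LYP-D3(BJ)/def2-SVP in the gas phase that comes to 39.5 kcal/mol.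

B: And against the blind number?

A: The blind forecast of 32.0 kcal/mol for the barrier in electronic energy above the minimum at the reactant end of the path at B3LYP-D3(BJ)/def2-SVP in the gas phase lies 1.7 kcal/mol under the calculated value and counts as a hit.

B: Move on toward the product. What do C2 and C11 look like there, and what remains between O5 and C3?

A: 77% into the stretch of the path in which the bonds change, the electronic energy at B3LYP-D3(BJ)/def2-SVP in the gas phase stands at 28.6 kcal/mol above the minimum at the reactant end of the path; C2-C11 is 1.92 Å long (bond order 0.67), O5-C3 is 2.35 Å long (0.11).

B: Which of the two bonds moves when?

A: O5-C3 reaches half of its change at 39% of the stretch of the path in which the bonds change, and C2-C11 reaches half of its change at 62% of that stretch. As for the sequence, the blind forecast that O5-C3 would change before C2-C11 along the path holds: along the path O5-C3 changes before C2-C11.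

B: Any break in the passage?

A: Concerning the form of the path, the forecast that the path would run in one stage holds: the path has a single stage.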